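Let us start with what the drawings alone tell you. One partner is `C[CH:7]=[N+:4]=[N-:1]`: carbon C7 carries a methyl group and a hydrogen, it is doubly bonded to N4, which has the formal positive charge, and N4 is doubly bonded to the terminal N1, which has the formal negative charge. The other partner is `COC[CH:6]=[CH2:3]`: a terminal alkene whose methylene end is C3, while C6 bears a methoxymethyl group. Now look at the product, `COC[C@H:6]1[N:1]=[N:4][C@@H:7](C)[CH2:3]1`. What has happened? C7 is joined to C3 and N1 is joined to C6, so a ring has closed, and it holds three carbons and two nitrogens.

List the bonds with me. C7-C3 forms. N1-C6 forms. C7-N4 drops to a single bond, and C3-C6 drops to a single bond as well. In the drawn product the double bond of the ring lies between the two nitrogens, and both formal charges are gone. At the transition state the reacting atoms form a ring of five atoms.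

What is still open, then? Three things. Does the path run through an intermediate or in a single sweep? Where on that path does the transition state lie? And how high is the barrier?

Two conventions before any number: the bond orders are of Wiberg's kind, in the IAO basis, and energies are given in electronic energy at B3LYP-D3(BJ)/def2-SVP in the gas phase, unless something else is named, and a barrier is counted from the complex of the two partners.

On the shape of the path, the path runs in one stage.

Now walk along it with me from the reactant end, and keep your eyes on the two gaps that have to close, the one between C7 and C3 and the one between N1 and C6. In the calculation, at 1% of the stretch of the path in which the bonds change the electronic energy at B3LYP-D3(BJ)/def2-SVP in the gas phase is 5.5 kcal/mol above the complex of the two partners, with C7-C3 at 2.69 Å (bond order 0.06), N1-C6 at 2.66 Å (0.05).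

Where is the top? According to the computed path, the transition state comes at 37% of the stretch of the path in which the bonds change, and judged by how far the bond changes have come, the transition state is early.

How do the two new bonds stand along the way? For the carbon-carbon contact, C7-C3 reaches half of its change at 46% of the stretch of the path in which the bonds change. For the nitrogen-carbon contact, N1-C6 reaches half of its change at 54% of that stretch.

Move on past the top and look at the same two distances and their bond orders once again, this time on the product side. There, at 73% of the stretch of the path in which the bonds change the electronic energy at B3LYP-D3(BJ)/def2-SVP in the gas phase is 6.4 kcal/mol below the complex of the two partners, with C7-C3 at 1.76 Å (bond order 0.86), N1-C6 at 1.99 Å (0.68).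

That leaves the height of the climb, which you can now take down. The path's own level yields a barrier of 13.1 kcal/mol in electronic energy above the complex of the two partners at B3LYP-D3(BJ)/def2-SVP in the gas phase. A second energy evaluation on the same geometries comes to a barrier of 15.4 kcal/mol in electronic energy above the complex of the two partners at ωB97M-V/def2-TZVP//B3LYP-D3(BJ)/def2-SVP in the gas phase.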